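What changes, atom by atom, between the two sides of this step?

Start with what sits on and beside the two ends of the open chain: `C[C:3](/[CH:5]=[C:8](/c1ccccc1F)[CH:2]=[CH2:1])=[C:7]=O>>C[C:3]1=[CH:5][C:8](c2ccccc2F)=[CH:2][CH2:1][C:7]1=O`.

The step drawn here, read from left to right, is a six-electron ring closure of a dienylketene to a cyclohexa-2,4-dienone.

The left-hand molecule is an open chain that runs C7, C3, C5, C8, C2, C1. C7 is the ketene carbon, double-bonded to oxygen on one side and to C3 on the other. C3 stands right beside it and bears a methyl group. At the other end, C1 is a methylene end, double-bonded to C2, and C2 bears one hydrogen. Between these two units lies the double bond C5-C8: C5 bears one hydrogen, and C8 bears a phenyl ring with a fluorine on the ring carbon beside the point of attachment.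

The right-hand molecule holds a ring of six carbons with a ketone group. In it, C7 is the carbonyl carbon, bonded to C3 and C1 as well as to its oxygen, and C1 is a ring methylene with two hydrogens, bonded to C7 and C2.

C7-C1 forms, and it is the one new bond between atoms that stand apart on the left. No pair of bonded atoms comes apart. Along the chain, C7-C3 drops to a single bond, C3-C5 rises to a double bond, C5-C8 drops to a single bond, C8-C2 rises to a double bond, and C2-C1 drops to a single bond.

Only the level of the energy changes: the geometries are those of B3LYP-D3(BJ)/def2-SVP; a reaction energy is the difference between the minima at the two ends of the path; electronic energies in the gas phase are used throughout.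

From B3LYP-D3(BJ)/def2-SVP to B3LYP-D3(BJ)/def2-TZVP this step's reaction energy goes from -33.6 kcal/mol to -30.9 kcal/mol; the shift is +2.7 kcal/mol.

Within the class, over 67 counted steps, the median shift is +2.7 kcal/mol and eight of ten fall between +2.2 kcal/mol and +3.1 kcal/mol; this step, one of those counted, lies inside that span.

For a further step of this class, the reaction energy at B3LYP-D3(BJ)/def2-TZVP is estimated as the one at B3LYP-D3(BJ)/def2-SVP plus 2.7 kcal/mol, with a margin of 0.5 kcal/mol (how far the span above reaches from its median); the margin is on the shift between the two levels alone, not on how accurate either level is.

On this step -33.6 kcal/mol plus 2.7 kcal/mol gives -30.9 kcal/mol, which is the value computed at B3LYP-D3(BJ)/def2-TZVP to the tenth.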